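`CC(=O)OC[C@H]1[C@H](C)[C@@H:1]2[N:7]=[N:8][C@H:2]1[CH:3]=[N:6]2`

What sits on the reacting atoms? C1 is bonded to N6 and to the ring carbon that bears the methyl group. C2 is bonded to C3 and to the ring carbon that bears the side chain with the acetate ester. N7 and N8, joined by a double bond, bridge C1 and C2.

The step as drawn is `CC(=O)OC[C@H]1[C@H](C)[C@@H:1]2[N:7]=[N:8][C@H:2]1[CH:3]=[N:6]2>>CC(=O)OC[C@H]1[C@H](C)[CH:1]=[N:6][CH:3]=[CH:2]1.[N:8]#[N:7]`. As drawn, from left to right, this step is a retro-Diels-Alder loss of dinitrogen from the bicyclic adduct of an azine and an alkene. C2-N8 and N7-C1 break, and N7 and N8 leave as dinitrogen. The six-membered ring stays. In the drawn ring that remains, C1-N6 rises to a double bond, C2-C3 rises to a double bond and N6-C3 drops to a single bond.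

What should one expect from these structures alone? The forecaster expected a single concerted transition state with no intermediate. It reasoned that dinitrogen is an excellent leaving fragment. The forecaster thought the growing conjugation would spread any radical character at C1 and C2. The forecaster reasoned that N7-C1 should stretch first, because C1 could share electron density with the lone pair on N6; that premise is probably mistaken, as this lone pair lies in the plane of the imine and is poorly aligned with N7-C1. The forecaster expected an early transition state, because the loss of dinitrogen should be strongly exothermic. The forecaster judged the barrier by analogy with nitrogen extrusions from bicyclic azo compounds, with a conjugated ring forming.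

All of that needs testing. For the energies that come next, barriers are counted from the minimum at the reactant end of the path; unless something else is named they are given in electronic energy, in the gas phase, at B3LYP-D3(BJ)/def2-SVP. For the bonds, the bond orders are of Wiberg's kind, in the IAO basis and the charges are IAO charges.

What do C2-N8 and N7-C1 look like on the way up? 25% into the stretch of the path in which the bonds change, the electronic energy at B3LYP-D3(BJ)/def2-SVP in the gas phase stands at 7.7 kcal/mol above the minimum at the reactant end of the path; C2-N8 is 1.85 Å long (bond order 0.57), N7-C1 is 1.78 Å long (0.60). Where is the top? The transition state comes at 27% of the stretch of the path in which the bonds change. And how high is it? One calculation on these geometries gives a barrier in electronic energy above the minimum at the reactant end of the path at ωB97M-V/def2-TZVP//B3LYP-D3(BJ)/def2-SVP in the gas phase that comes to 11.0 kcal/mol. The path itself has a barrier in electronic energy above the minimum at the reactant end of the path at B3LYP-D3(BJ)/def2-SVP in the gas phase that comes to 7.8 kcal/mol. The blind forecast of 28.0 kcal/mol for the barrier in electronic energy above the minimum at the reactant end of the path at B3LYP-D3(BJ)/def2-SVP in the gas phase was 20.2 kcal/mol too high.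

How far have C2-N8 and N7-C1 gone at that top? The blind forecast that the transition state would be early holds: the two breaking bonds have made 39% of their change in bond order at the transition state, on average: by that measure (under 40% early, over 60% late) it is early; where it lies on the way, in per cent of the stretch, is another measure. Which of the two moves first? At the transition state, C2-N8 and N7-C1 are about equally far along. C2-N8 reaches half of its change at 32% of the stretch of the path in which the bonds change; N7-C1 reaches half of its change at 35% of that stretch. The blind forecast that N7-C1 would change before C2-N8 along the path stays open: the calculation does not settle it.

Now the shape of the path. The forecast that the path would run in one stage holds: the path runs in one stage.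

How long are C2-N8 and N7-C1 near the close of the stretch? 99% into the stretch of the path in which the bonds change, the electronic energy at B3LYP-D3(BJ)/def2-SVP in the gas phase stands at 19.3 kcal/mol below the minimum at the reactant end of the path; C2-N8 is 2.53 Å long (bond order 0.05), N7-C1 is 2.53 Å long (0.05). The point at 99% of that stretch is not the path's end: its energy stands 11.5 kcal/mol above the minimum at the product end of the path. The step has a reaction energy in electronic energy between the minima at the two ends of the path at B3LYP-D3(BJ)/def2-SVP in the gas phase that comes to -30.8 kcal/mol.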